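How far along its path does the saddle point of this step lie, and where does that place the step among others of its class?

At the reactant end of the path, before any bond has started to change, the molecule is `C#C[C@@H](OC=C)c1cccnc1`, and the other end of the path is `O=CCC=C=Cc1cccnc1`. With labels on the reacting atoms, the reaction is `c1cncc([C@@H:7]([C:2]#[CH:4])[O:5][CH:9]=[CH2:1])c1>>c1cncc([CH:7]=[C:2]=[CH:4][CH2:1][CH:9]=[O:5])c1`. The step drawn here, read from left to right, is a propargyl Claisen-type [3,3]-sigmatropic rearrangement to an allene.

The reactant is an ether of O5, which has two carbon neighbours. One is C9, the inner carbon of a vinyl group whose terminal methylene carbon is C1. The other is C7, a stereocentre as drawn, which bears one hydrogen, an ethynyl group and a pyridine ring. The ethynyl group consists of C2, joined to C7, and C4, the terminal carbon with its one hydrogen. The pyridine ring has six ring atoms, one of them nitrogen, and it is attached to C7 through a ring carbon separated from that nitrogen by one further ring carbon. Among the reacting atoms, C7 alone carries a ring substituent.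

The reacting atoms make a chain, C1, C9, O5, C7, C2, C4, with C1 and C4 at its ends. C1-C4 is the new bond, and it joins the two ends of that chain. O5-C7 breaks, in the middle of the chain. The four remaining bonds of the chain change their order: C9-O5 rises to a double bond, C1-C9 drops to a single bond, C2-C4 drops from triple to double, and C7-C2 rises to a double bond. At the saddle point the reacting atoms form a ring of six atoms.

In the product, C9 and O5 make up an aldehyde group, with C9 bearing one hydrogen and joined to C1, now a methylene group. C1 is bonded to C4, and C4, C2 and C7 make up the allene. C2 is its central carbon, C4 bears one hydrogen and the methylene group, and C7 bears one hydrogen and the pyridine ring.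

Energies are electronic, at B3LYP-D3(BJ)/def2-SVP in the gas phase, counted from the minimum at the reactant end of the path; how far a bond has come means the share made of its change in Wiberg bond order between the path's two ends. The barrier comes to 23.0 kcal/mol, the reaction energy to -29.1 kcal/mol. The saddle point has C1-C4 at 2.43 Å (bond order 0.23) and O5-C7 at 1.89 Å (bond order 0.44). At the saddle point the two forming and breaking bonds have come 38% of their way on the mean; its class, 120 steps computed alike, has a median of 38%, with eight of ten from 32% to 41%: this step lies inside that span. Of these steps the half with a reaction energy of -24.9 kcal/mol or under has its saddle points at a median of 37%, the other half at 40%: in this class the bonds have come less far at the saddle points of the more downhill steps; this step is of the more downhill half. Beside two other classes computed alike, from the most downhill on, each with its median reaction energy and the median of how far the bonds have come at its saddle points: a 1,3-dipolar cycloaddition of an azomethine ylide to an alkyne, 123 steps: -67.2 kcal/mol, 21%; this step's class, 120 steps: -24.9 kcal/mol, 38%; a 1,5-shift of an acyl group between the two oxygens of an enol ester of a 1,3-dicarbonyl compound, 73 steps: +0.3 kcal/mol, 50%.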